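What happens to the barrier of this step between two kinds of calculation, and what do I allow for on a next step of its kind?

Start with the drawing, `C#C[C@@H]1[NH:8][CH2:9]1>>C#C[C@@H]1[NH2+:8][CH-:9]1`, where an ethynyl group sits on the ring carbon next to both reacting atoms, N8 and C9. The class of this step gathers steps that start from one molecule, drawn from two public data sets and recomputed alike, in each of which, as here, a hydrogen-nitrogen bond forms and a carbon-hydrogen bond breaks. For the class it counts which bonds change and which of them share an atom, nothing else in the molecule; no member has more than 9 non-hydrogen atoms.

The reactant is a three-membered ring of two carbons and one nitrogen. The carbon with the ethynyl group also bears one hydrogen and is a stereocentre. N8 is a neutral ring nitrogen with one hydrogen of its own. C9 is the methylene carbon of the ring, directly bonded to N8, and H9 is one of its two hydrogens. In this step H9 passes from C9 to its neighbour N8: C9-H9 breaks and N8-H9 forms in the same step. No second molecule appears on either side of the arrow. In the product N8 bears two hydrogens and a formal positive charge, and C9 bears one hydrogen and a formal negative charge, while the molecule as a whole has no net charge.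

Gas phase, electronic energies, barriers from the minimum at the reactant end of the path; the geometries come from B3LYP-D3(BJ)/def2-SVP. 69.9 kcal/mol at B3LYP/def2-SVP, 69.5 kcal/mol at B3LYP-D3(BJ)/def2-SVP: this step's barrier moves by -0.4 kcal/mol between the two. Among the 223 steps of its class computed alike the median move is -0.2 kcal/mol; between -0.6 kcal/mol and +0.2 kcal/mol lie eight of ten: this step lies inside that span. In the median the class hardly moves, by -0.2 kcal/mol: what matters is the allowance; the barrier at B3LYP-D3(BJ)/def2-SVP of a next step computed alike is estimated by its barrier at B3LYP/def2-SVP with the class's median added, give or take 0.4 kcal/mol: the sum lay that near in eight of ten or more of the steps counted. If nothing is added, this step's barrier at B3LYP/def2-SVP is 0.4 kcal/mol off the one at B3LYP-D3(BJ)/def2-SVP; with the median added the sum reads 69.7 kcal/mol and misses by 0.2 kcal/mol: within the allowance. This step is itself among the 223 steps counted.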